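`CC/[C:2](=[C:9](\C)[CH-:4][N+:1](C)=[CH2:7])[CH3:8]`

Trace the step below along its reaction path, and give where its transition state lies, its barrier and its reaction energy.

C8 is a methyl group on C2, and C2 also carries an ethyl group and is double-bonded to C9. C9 bears a methyl group and is joined to C4, the carbon drawn with the formal negative charge. C4 is bonded to N1, the formally positive nitrogen, which carries a methyl group and is double-bonded to the methylene end C7. The reaction as drawn is `CC/[C:2](=[C:9](\C)[CH-:4][N+:1](C)=[CH2:7])[CH3:8]>>CC[C:2](/[C:9](C)=[CH:4]\[N:1](C)[CH3:7])=[CH2:8]`. The step drawn here, read from left to right, is a [1,6] shift of hydrogen from a methyl group, cis to the dipole on the far carbon of the vinyl group, to the methylene end of a vinyl azomethine ylide, giving an N-methyl-1-aminodiene. The chain from C8 through C2, C9, C4 and N1 to C7 holds six atoms.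

H8-C8 breaks and H8-C7 forms. C8-C2 rises to a double bond and C9-C4 rises to a double bond. C2-C9 drops to a single bond and N1-C7 drops to a single bond. On the right of the drawing, C7 is a methyl group on N1, C8 is a methylene end on C2, and neither C4 nor N1 carries a formal charge. The ethyl group on C2 and the methyl groups on C9 and N1 stand beside the reacting atoms and take no part in the drawn change.

The answer has to settle where on the path the transition state lies, how far the bonds to H8 have changed there, and how high the barrier stands. For the energies, unless the sentence names something else, read every energy as electronic energy at B3LYP-D3(BJ)/def2-SVP in the gas phase and every barrier as measured from the minimum at the reactant end of the path. Throughout, bond orders are Wiberg bond orders in the IAO basis.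

The atoms to watch are H8, C8 and C7. In the calculation, the point at 2% of the stretch of the path in which the bonds change has an electronic energy at B3LYP-D3(BJ)/def2-SVP in the gas phase of 1.0 kcal/mol above the minimum at the reactant end of the path, with 1.96 Å for H8-C7 (bond order 0.10), 1.13 Å for H8-C8 (0.85).

Where does the transition state lie? The transition state comes at 44% of the stretch of the path in which the bonds change.

How far have the bonds to H8 changed at the transition state? The two forming and breaking bonds have made 35% of their change in bond order at the transition state, on average: by that measure (under 40% early, over 60% late) it is early; where it lies on the way, in per cent of the stretch, is another measure.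

How high is the barrier? The calculation gives a 3.7 kcal/mol barrier at B3LYP-D3(BJ)/def2-SVP in the gas phase, in electronic energy, above the minimum at the reactant end of the path, beside a 7.0 kcal/mol barrier at ωB97M-V/def2-TZVP//B3LYP-D3(BJ)/def2-SVP in the gas phase, in electronic energy, above the minimum at the reactant end of the path.

The bonds to look at now are H8-C7 and H8-C8. Then the point at 73% of the stretch of the path in which the bonds change has an electronic energy at B3LYP-D3(BJ)/def2-SVP in the gas phase of 8.6 kcal/mol below the minimum at the reactant end of the path, with 1.13 Å for H8-C7 (bond order 0.81), 1.71 Å for H8-C8 (0.13).

From the point at 73% of that stretch the energy has 12.5 kcal/mol yet to fall to the minimum at the product end of the path. The computed step has a -21.1 kcal/mol reaction energy at B3LYP-D3(BJ)/def2-SVP in the gas phase, in electronic energy, between the minima at the two ends of the path.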